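What do the drawn structures actually show? The step as drawn runs `[CH:1]#[N+:7][S-:2].CC(=O)c1ccc([C:8]#[CH:3])cc1>>CC(=O)c1ccc(-[c:8]2[s:2][n:7][cH:1][cH:3]2)cc1`. In the first molecule, C1 carries one hydrogen and is triply bonded to N7, which bears a formal positive charge; next to N7 sits S2, with a formal negative charge. In the second molecule, C3 is the alkyne end and carries a hydrogen, while C8 carries a benzene ring with an acetyl group at the opposite ring position. In the product, C1-C3 and S2-C8 are new bonds, and C1, C3, C8, S2 and N7 make up a five-membered ring.

The step drawn here, read from left to right, is a 1,3-dipolar cycloaddition of a nitrile sulfide to an alkyne.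

What has to be known first is where the structures come from. The saddle point and the minima on both sides were optimised at B3LYP-D3(BJ)/def2-SVP, and every other level here is a single point on those geometries. One convention needs fixing now: unless something else is named, an energy here is an electronic energy at B3LYP-D3(BJ)/def2-SVP in the gas phase, and a barrier is counted from the separated molecules.

What happens to the barrier when one thing in the level is changed, and what happens when several are? Take the dispersion term alone: at B3LYP-D3(BJ)/def2-SVP, in electronic energy, the D3(BJ) dispersion term lowers the barrier, counted from the separated molecules, by 5.7 kcal/mol. What does a change of basis set do? Set against B3LYP-D3(BJ)/def2-SVP, B3LYP-D3(BJ)/def2-TZVP//B3LYP-D3(BJ)/def2-SVP raises the barrier, counted from the separated molecules, by 1.9 kcal/mol, both in electronic energy in the gas phase. Now a change of method: set against B3LYP-D3(BJ)/def2-SVP, M06-2X/6-31G(d)//B3LYP-D3(BJ)/def2-SVP raises the barrier, counted from the separated molecules, by 4.6 kcal/mol, both in electronic energy in the gas phase. The same method with the other basis set comes next: set against B3LYP-D3(BJ)/def2-SVP, M06-2X/def2-TZVP//B3LYP-D3(BJ)/def2-SVP raises the barrier, counted from the separated molecules, by 6.4 kcal/mol, both in electronic energy in the gas phase. One level remains to be checked: set against B3LYP-D3(BJ)/def2-SVP, ωB97X-D/def2-TZVP//B3LYP-D3(BJ)/def2-SVP raises the barrier, counted from the separated molecules, by 6.4 kcal/mol, both in electronic energy in the gas phase.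

Shifts alone leave a sceptic asking for the barriers themselves. How high is the saddle point, level by level? On the geometries optimised at B3LYP-D3(BJ)/def2-SVP, the saddle point's and those of the minima on both sides, the barrier in electronic energy above the separated molecules in the gas phase comes to 5.3 kcal/mol at B3LYP-D3(BJ)/def2-SVP, 11.0 kcal/mol at B3LYP/def2-SVP, 7.2 kcal/mol at B3LYP-D3(BJ)/def2-TZVP, 9.9 kcal/mol at M06-2X/6-31G(d), 11.7 kcal/mol at M06-2X/def2-TZVP and 11.7 kcal/mol at ωB97X-D/def2-TZVP.

The other end of the step still needs its own question: what energy separates the two sides? The geometry's own level gives a reaction energy in electronic energy between the separate, relaxed molecules of the two sides at B3LYP-D3(BJ)/def2-SVP in the gas phase that comes to -84.8 kcal/mol. Beside it stands a reaction energy in electronic energy between the separate, relaxed molecules of the two sides at B3LYP/def2-SVP//B3LYP-D3(BJ)/def2-SVP in the gas phase that comes to -78.1 kcal/mol. The change of basis set brings a reaction energy in electronic energy between the separate, relaxed molecules of the two sides at B3LYP-D3(BJ)/def2-TZVP//B3LYP-D3(BJ)/def2-SVP in the gas phase that comes to -82.6 kcal/mol. In the same order as before come a reaction energy in electronic energy between the separate, relaxed molecules of the two sides at M06-2X/6-31G(d)//B3LYP-D3(BJ)/def2-SVP in the gas phase that comes to -86.9 kcal/mol and a reaction energy in electronic energy between the separate, relaxed molecules of the two sides at M06-2X/def2-TZVP//B3LYP-D3(BJ)/def2-SVP in the gas phase that comes to -84.0 kcal/mol. Closing the series stands a reaction energy in electronic energy between the separate, relaxed molecules of the two sides at ωB97X-D/def2-TZVP//B3LYP-D3(BJ)/def2-SVP in the gas phase that comes to -88.3 kcal/mol.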